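At the reactant end of the path, before any bond has started to change, the step stands as `CC(=O)[N-:1]/[N+:2](C)=[N:3]/C.C/[CH:4]=[CH:9]/CC#N>>CC(=O)[N:1]1[N:2](C)[N:3](C)[C@@H:4](C)[C@@H:9]1CC#N`. As drawn, from left to right, this step is a 1,3-dipolar cycloaddition of an azimine to an alkene.

The azimine `CC(=O)[N-:1]/[N+:2](C)=[N:3]/C` is an open chain of three nitrogen atoms, N1, N2 and N3. N1, at one end of the chain, carries the formal negative charge and an acetyl group, and it is joined to N2 by a single bond. N2, in the middle, carries the formal positive charge and a methyl group. N3, at the other end, carries a methyl group and is joined to N2 by the drawn double bond. The alkene `C/[CH:4]=[CH:9]/CC#N` has its double bond between C4 and C9, and each of these two carbon atoms bears one hydrogen. C4 carries a methyl group. C9 carries a cyanomethyl group, in which a methylene unit stands between the alkene carbon and the cyano group. The methyl and cyanomethyl groups are drawn trans across the double bond.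

The product `CC(=O)[N:1]1[N:2](C)[N:3](C)[C@@H:4](C)[C@@H:9]1CC#N` is a saturated five-membered ring of three nitrogen atoms and two carbon atoms, and it bears no formal charges. Every substituent stays on the atom that carried it: the acetyl group on N1, methyl groups on N2, N3 and C4, and the cyanomethyl group on C9. C4 and C9 are drawn as stereocentres in the product.

Two bonds form in this step. N3-C4 joins the end of the chain that bears a methyl group to the alkene carbon that bears a methyl group. N1-C9 joins the end of the chain that bears the acetyl group to the alkene carbon that bears the cyanomethyl group. Between the two new bonds, N3-N2 drops to a single bond and C4-C9 drops to a single bond. The drawings give the connectivity of the two ends of the path, and the calculation supplies what lies between them. The saddle point of this path has the exo shape. How far along the path does it lie?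

At B3LYP-D3(BJ)/def2-SVP in the gas phase: electronic energies, counted from the complex of the two partners; a bond's progress is the share made of its change in Wiberg bond order between the path's two ends. The barrier comes to 17.7 kcal/mol, the reaction energy to -26.5 kcal/mol. At the saddle point N3-C4 measures 2.01 Å (bond order 0.47) and N1-C9 measures 2.09 Å (bond order 0.39). The 45 steps of its class, computed alike, have a median of 39% for how far the two forming bonds have come at the saddle point, and eight of ten lie between 35% and 41%; here it is 43% on the mean: this step lies over the upper end of that span. Of these steps the half with a reaction energy of -26.9 kcal/mol or under has its saddle points at a median of 38%, the other half at 40%: in this class the bonds have come less far at the saddle points of the more downhill steps; this step is of the less downhill half. Beside two other classes computed alike, from the most downhill on, each with its median reaction energy and the median of how far the bonds have come at its saddle points: 222 steps of the kind a diimide reduction of an alkene: -71.4 kcal/mol, 21%; this step's own class, 45 steps: -26.9 kcal/mol, 39%; 46 steps of the kind a 1,3-shift of a silyl group from nitrogen to oxygen: +9.2 kcal/mol, 51%. In this step's class the bonds have come within 4 points of the class's median in eight of ten or more of the steps: so much to allow for on a next step of the class; less far the more downhill that next step is.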